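When we exchange one group on a reacting carbon, which of the forming bonds at the transition state answers to it? Let us put the ethyl member on the board: `CC[C:7]#[N+:5][O-:9].CC[C:6](C)=[S:4]>>CC[C:7]1=[N:5][O:9][C@@:6](C)(CC)[S:4]1`. On the left stands `CC[C:7]#[N+:5][O-:9]`, a chain of carbon, nitrogen and oxygen with C7 at one end and O9 at the other. On the right stands `CC[C:6](C)=[S:4]`, with its double bond between C6 and S4. Two bonds form, C7-S4 and O9-C6, while S4-C6 drops to a single bond and C7-N5 drops from a triple to a double bond. Reading the product off the board, we find a five-membered ring of C7, N5, O9, C6 and S4.

Now the change. In the cyano member, `N#C[C:7]#[N+:5][O-:9]` takes the place of `CC[C:7]#[N+:5][O-:9]`, and the other molecule stays as it is. The group that varies sits directly on C7, an atom that gains a bond. O9, where the other new bond forms, stands two bonds away from C7. What does the exchange do to the barrier? Does the bond at C7 respond, or the bond at O9, or both? And what happens to the charges on the reacting atoms?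

For the energies, the level is ωB97M-V/def2-TZVP//B3LYP-D3(BJ)/def2-SVP in the gas phase, the energies are given in electronic energy and a barrier is counted from the separated molecules, unless something else is named. With that settled, the calculation says that going from the cyano member to the ethyl member lowers the barrier in electronic energy above the separated molecules at ωB97M-V/def2-TZVP//B3LYP-D3(BJ)/def2-SVP in the gas phase by 4.3 kcal/mol, from 6.7 kcal/mol to 2.4 kcal/mol.

Now we look at each transition state. For what comes next, by bond order is meant the Wiberg bond order in the IAO basis, by charge the IAO charge, at B3LYP-D3(BJ)/def2-SVP. Where on the path do these saddle points stand? The transition state is early in both members. We begin at C7, where the group sits, and ask about C7-S4. In the optimised structures, C7-S4 at the transition state of the ethyl member, 2.49 Å, is longer than that bond at the transition state of the cyano member, 2.42 Å. The next bond to ask about is O9-C6, at the other end of the chain. There, O9-C6 at the transition state of the ethyl member, 2.28 Å, is shorter than that bond at the transition state of the cyano member, 2.51 Å. Taking the ethyl member on its own, we can set its two bonds against each other: at the transition state of the ethyl member, C7-S4 and O9-C6 are about equally far along.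

Next the charges, starting on the carbon that carries the group: the charge on C7 at the transition state of the ethyl member, 0.06 e, is more positive than that at the transition state of the cyano member, -0.01 e. At S4, the charge on S4 at the transition state of the ethyl member, -0.15 e, is more negative than that at the transition state of the cyano member, -0.03 e. Then we turn to the atoms of the other new bond. At O9, the charge on O9 at the transition state of the cyano member, -0.29 e, is more positive than that at the transition state of the ethyl member, -0.34 e. At C6, the charge on C6 at the transition state of the cyano member, 0.01 e, and that at the transition state of the ethyl member, 0.01 e, are about the same.

Where does the step end? In the calculation, the reaction energy in electronic energy between the separate, relaxed molecules of the two sides at ωB97M-V/def2-TZVP//B3LYP-D3(BJ)/def2-SVP in the gas phase for the cyano member, -49.3 kcal/mol, and that for the ethyl member, -48.8 kcal/mol, are about the same. Now the barriers once more, by the method that built the geometries: the barrier in electronic energy above the separated molecules at B3LYP-D3(BJ)/def2-SVP in the gas phase for the cyano member, 3.2 kcal/mol, is higher than that for the ethyl member, -1.5 kcal/mol.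

And the C7-S4 distance at the transition state, beside the barrier?

In this pair the lower barrier in electronic energy above the separated molecules at ωB97M-V/def2-TZVP//B3LYP-D3(BJ)/def2-SVP in the gas phase goes with the longer C7-S4 distance at the transition state.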